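On the board we have a short chain: an imine whose carbon carries one hydrogen and an oxygen, that oxygen bonded to a nitrogen bearing a hydrogen and a hydroxyl group. In the product the same carbon is bonded to that nitrogen, which is now drawn with a positive charge beside an oxide oxygen. The whole reaction is `[H]/N=[CH:3]\[O:8][NH:1]O>>[H]/N=[CH:3]\[N@@H+:1](O)[O-:8]`. N1-C3 forms and C3-O8 breaks, and the reacting atoms make a ring of three atoms at the transition state.

Atom by atom, the IAO charge, at B3LYP-D3(BJ)/def2-SVP, in e at the reactant end of the path, then at the transition state, then at the product end: N1 -0.08, 0.19, 0.28; C3 0.22, 0.20, 0.11; O8 -0.28, -0.46, -0.54.

O8 is the bridging oxygen of the reactant, set between the imine carbon and the nitrogen, and it is drawn as the oxide in the product; in the calculation, among the labelled atoms O8 has become more negative by 0.18 e on the way to the transition state, more than any other. N1 is the nitrogen that holds the hydroxyl group and one hydrogen, drawn neutral on the left and cationic on the right, and the largest shift toward positive charge among the labelled atoms on the way to the transition state is N1's: 0.27 e.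

Again reactant end, transition state, product end of the path: the Wiberg orders (IAO basis, at B3LYP-D3(BJ)/def2-SVP) of the bonds that change: N1-C3 0.01, 0.69, 0.84; C3-O8 1.03, 0.47, 0.08; N1-O8 0.94, 1.03, 1.30.

N1-C3 joins the hydroxyl-bearing nitrogen to the imine carbon, and C3-O8 is the carbon-oxygen bond of the starting chain; we find that at the transition state N1-C3, which forms, has gone through 81% of its change in bond order, the most among the bonds that form or break, and C3-O8, which breaks, through 58%, the least. C3-O8 makes up 77% of the stretching of the two forming and breaking bonds in the transition state's imaginary mode (568i cm-1): the largest share. The Wiberg orders of an atom's own changing bonds, summed at the reactant end of the path, then at the transition state, then at the product end: O8 (C3-O8 and N1-O8): 1.97, 1.50, 1.38, with a value at the transition state that is neither its lowest nor its highest by as much as 0.10; N1 (N1-C3 and N1-O8): 0.95, 1.72, 2.14, with a value at the transition state that is neither its lowest nor its highest by as much as 0.10.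

For the migration of the imine carbon C3 from oxygen to nitrogen, the computed path has a barrier in electronic energy above the minimum at the reactant end of the path at ωB97M-V/def2-TZVP//B3LYP-D3(BJ)/def2-SVP in the gas phase that comes to 48.1 kcal/mol.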